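The methoxy member is drawn as `CO[C:3](=O)[C@:2]1(C)[CH:4]=[CH:5][CH:6]=[C:9]1OC>>CO[C:3](=O)[C@H:4]1[C:2](C)=[C:9](OC)[CH:6]=[CH:5]1`, and the acetoxy member starts from `CO[C:3](=O)[C@@:2]1(C)[CH:4]=[CH:5][CH:6]=[C:9]1OC(C)=O`. In both reactants the ring carbon C2 is saturated and bears a methyl group and the ester group, attached through its carbonyl carbon C3. C2 has two ring neighbours: C4, which carries hydrogen, and C9, which carries the oxygen group. The ester group moves from C2 to C4: C3-C4 forms and C3-C2 breaks. In the product C4 carries hydrogen and the ester group, and C2 carries the methyl group alone. Around the ring, C2-C9 and C5-C6 each rise to a double bond, while C4-C5 and C6-C9 each drop to a single bond. The two members differ only in the group on C9, methoxy in one and acetoxy in the other. That group stands one atom away from C2, and neither C3-C4 nor C3-C2 includes C9.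

From the structures alone the group on C9 would be expected to act mainly through the pi system of the ring. The forecaster pictured the ring at the transition state as a delocalised system with some positive charge, because the migrating carbonyl group would pull electron density toward itself. The forecaster reasoned that methoxy would be the cleaner donor, because the oxygen lone pair of acetoxy would already be pulled into its acetyl carbonyl. The forecaster expected the stronger donor to help the transition state more than the reactant, and it concluded that the methoxy member would have the lower barrier. The forecaster reasoned that C9 would lie close to a nodal position, and it expected this to limit the gap between the two barriers.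

What follows is electronic energy at ωB97M-V/def2-TZVP on geometries from B3LYP-D3(BJ)/def2-SVP in the gas phase, with each barrier counted from the reactant at its lowest located minimum, wherever nothing else is named. Concerning the two barriers, the blind forecast that the methoxy member would have the lower barrier does not hold: the barrier in electronic energy above the reactant at its lowest located minimum at ωB97M-V/def2-TZVP//B3LYP-D3(BJ)/def2-SVP in the gas phase for the methoxy member, 33.0 kcal/mol, is higher than that for the acetoxy member, 31.9 kcal/mol. The blind forecast of 1.5 kcal/mol for the gap by which the methoxy member would lie below the other, both barriers taken in electronic energy above the reactant at its lowest located minimum at ωB97M-V/def2-TZVP//B3LYP-D3(BJ)/def2-SVP in the gas phase, came out 2.6 kcal/mol too large. In the calculation, the barrier in electronic energy above the reactant at its lowest located minimum at ωB97M-V/def2-TZVP//B3LYP-D3(BJ)/def2-SVP in the gas phase of the acetoxy member lies 1.1 kcal/mol below that of the methoxy member.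

C9 is bonded to C2. The bond to ask about next is C3-C2. C3-C2 at the transition state of the acetoxy member, 1.88 Å, is longer than that bond at the transition state of the methoxy member, 1.83 Å. By bond order is meant the Wiberg bond order in the IAO basis, at B3LYP-D3(BJ)/def2-SVP. On that measure, the share of its change in bond order that C3-C2 has made at the transition state of the methoxy member, 49%, and that at the transition state of the acetoxy member, 54%, are about the same.

C4 is the other ring neighbour of C2. The bond to ask about then is C3-C4. C3-C4 at the transition state of the methoxy member, 1.80 Å, is shorter than that bond at the transition state of the acetoxy member, 1.88 Å, and the share of its change in bond order that C3-C4 has made at the transition state of the methoxy member, 52%, is larger than that at the transition state of the acetoxy member, 45%.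

Within the methoxy member, C3-C4 and C3-C2 are about equally far along at the transition state of the methoxy member, and C3-C4 at the transition state of the methoxy member, 1.80 Å, and C3-C2, 1.83 Å, are about the same. Within the acetoxy member, C3-C4 at the transition state of the acetoxy member, 1.88 Å, and C3-C2, 1.88 Å, are about the same. The transition state is central in both members. At the end of the step, the reaction energy in electronic energy between the reactant and the product, each at its lowest located minimum at ωB97M-V/def2-TZVP//B3LYP-D3(BJ)/def2-SVP in the gas phase for the acetoxy member, -2.2 kcal/mol, is lower than that for the methoxy member, 0.9 kcal/mol.

Does the C3-C4 distance at the transition state go along with the barrier here?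

In this pair the lower barrier in electronic energy above the reactant at its lowest located minimum at ωB97M-V/def2-TZVP//B3LYP-D3(BJ)/def2-SVP in the gas phase goes with the longer C3-C4 distance at the transition state.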